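Look at what the forecaster had on the desk: the two structures, the bonds that change, the level and the medium, and no number of the calculation. You can start from the same place: `C=[c:2]1[c:5](=O)/[c:7]1=[CH:8]/C>>C=[C:2]1[CH:8](C)[C:7]1=[C:5]=O`. Read the left side with me. There is a three-membered ring of C2, C5 and C7. C2 carries an exocyclic methylene, C5 carries the carbonyl oxygen, and C7 is double-bonded to C8, which bears a methyl group and a hydrogen. Now the right side. The ring is three-membered again, but its atoms are C2, C7 and C8. The methylene is still on C2, and C8 has become a ring carbon with its methyl group and a hydrogen. C5 has left the ring and stands on C7 as the central carbon of a ketene, double-bonded to both C7 and the oxygen.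

What has to happen? C2-C8 forms and C5-C2 breaks. C7-C8 drops to a single bond, and C5-C7 rises to a double bond.

What would you make of this with no computer at hand? The forecaster pictured a shift of C2 across the ring, from C5 over to C8, with C7 as the pivot. It reasoned that the oxygen on C5 would make the breaking of C5-C2 tolerable, since the electron pair left behind should flow into the carbonyl and give the ketene. The forecaster assumed that the ring geometry already kept C8 close by. The forecaster reasoned that this assistance should temper the cost of the shift. The forecaster inferred a concerted saddle point with both bonds partly made, roughly midway between the two ends. C5-C2 should be moderately stretched there, and C2-C8 should still be somewhat long.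

So how high is the climb? Barriers are counted from the minimum at the reactant end of the path; unless something else is named they are given in electronic energy, in the gas phase, at ωB97M-V/def2-TZVP//B3LYP-D3(BJ)/def2-SVP. Take the balance of the whole step for a start: the calculation has a reaction energy in electronic energy between the minima at the two ends of the path at ωB97M-V/def2-TZVP//B3LYP-D3(BJ)/def2-SVP in the gas phase that comes to -11.4 kcal/mol. For the climb itself, the computed figure is a barrier of 39.5 kcal/mol in electronic energy above the minimum at the reactant end of the path at ωB97M-V/def2-TZVP//B3LYP-D3(BJ)/def2-SVP in the gas phase. The blind forecast of 27.0 kcal/mol for the barrier in electronic energy above the minimum at the reactant end of the path at ωB97M-V/def2-TZVP//B3LYP-D3(BJ)/def2-SVP in the gas phase was 12.5 kcal/mol too low.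

What moves at the top of the climb? The crossing carries a single imaginary frequency of 434i cm-1. C2-C8 makes up 99% of the stretching of the two forming and breaking bonds in the imaginary mode, and C5-C2 makes up 1% of the stretching of the two forming and breaking bonds in the imaginary mode.

Now the lengths, and you should begin with the bond that forms. The optimised structures have C2-C8 measuring 1.47 Å at the product end of the path and C2-C8 measuring 2.00 Å at the transition state. The forecast of 2.15 Å for C2-C8 was 0.15 Å too long, which counts as a hit.

Turn next to the bond that breaks. Here the calculation has C5-C2 measuring 1.46 Å at the reactant end of the path and C5-C2 measuring 1.51 Å at the transition state. The forecast of 1.98 Å for C5-C2 was 0.47 Å too long.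

For the last question you need a convention: bond orders are Wiberg bond orders in the IAO basis and charges are IAO charges, at B3LYP-D3(BJ)/def2-SVP. How far have the bonds come by the top of the climb? The bond that forms and the bond that breaks show a C2-C8 bond order of 0.44 at the transition state and a C5-C2 bond order of 0.85. The other two changing bonds show a C7-C8 bond order of 1.33 and a C5-C7 bond order of 1.17. C2-C8 has covered 43% of the way to its product bond order, and C5-C2 has covered 15% of the way to its product bond order. The two forming and breaking bonds have made 29% of their change in bond order on average. At the transition state, C2-C8 is further along than C5-C2. The blind forecast that the transition state would be central does not hold: the saddle point is early.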